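`CC[C:7](CC)=[N+:3](C)[BH3-:6]`

Two ethyl groups sit on C7 and a methyl group sits on N3 in the step as drawn: `CC[C:7](CC)=[N+:3](C)[BH3-:6]>>CC[CH:7](CC)[N:3](C)[BH2:6]`.

The step drawn here, read from left to right, is a hydride shift from boron to carbon in the Lewis adduct of a borane and an imine. The step starts from the Lewis adduct of the borane and the imine, and the B-N bond stays; the saddle point and the path are computed here for that adduct alone, in the gas phase.

B6 carries three hydrogens in the reactant, H6 among them, and a formal minus charge. N3 carries the formal plus charge and is joined to B6 by a single bond and to C7 by a double bond. C7 has no hydrogen on it. H6 passes from B6 to C7: B6-H6 breaks and H6-C7 forms. C7-N3 drops to a single bond in the same step. Both formal charges are gone in the product, where B6 has two hydrogens, C7 has one, and N3 has three single bonds.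

Every barrier here is an electronic energy at B3LYP-D3(BJ)/def2-SVP; no structure was relaxed in a solvent model: each such model acts on the gas-phase geometries as they are; the zero of every barrier is the reactant at its lowest located minimum. In the gas phase this step's barrier is 27.7 kcal/mol; in a conductor-like polarizable continuum model of toluene it is 29.4 kcal/mol, and the shift is +1.7 kcal/mol. Taking the 108 counted steps of the class together, a median shift of +1.4 kcal/mol is found, and a span of +1.0 kcal/mol to +1.8 kcal/mol for eight of ten; this step belongs to those counted and lies within that span. As for a further step of this class, the barrier in the gas phase plus 1.4 kcal/mol serves as the estimate of the one in the conductor-like model of toluene; the margin that goes with the estimate is 0.4 kcal/mol, the farthest that the span runs from its median; the margin takes up the spread of the shift: how near a continuum model comes to a real solvent is another matter. This step's barrier by the rule is 27.7 kcal/mol plus 1.4 kcal/mol, which is 29.1 kcal/mol; the barrier computed in the conductor-like model of toluene is 29.4 kcal/mol, so that 0.3 kcal/mol lies between the two, inside the margin; the barrier in the gas phase, left as it is, lies 1.7 kcal/mol from the value computed in the conductor-like model of toluene.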